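`O=[C:7]1[CH2:8][CH2:2][N:9]1C1CCC1`

Notes to self, reading the drawing: a cyclobutyl group sits on N9, a carbonyl oxygen sits on C7, and C8 and C2 are bare methylene carbons with no substituent on either: `O=[C:7]1[CH2:8][CH2:2][N:9]1C1CCC1>>O=[C:7]=[N:9]C1CCC1.[CH2:8]=[CH2:2]`.

The step drawn here, read from left to right, is a [2+2] cycloreversion of a beta-lactam to an alkene and an isocyanate.

On the left is one molecule, `O=[C:7]1[CH2:8][CH2:2][N:9]1C1CCC1`, with a four-membered ring of C7, C8, C2 and N9. On the right are two: the isocyanate `O=[C:7]=[N:9]C1CCC1`, which holds C7 and N9, and ethene `[CH2:8]=[CH2:2]`, which holds C8 and C2. Two bonds break: C8-C7 and C2-N9, opposite edges of the ring. No pair of atoms that was unbonded on the left is bonded on the right. What is new lies in two bonds that were already there: C8-C2 rises to a double bond, and N9-C7 rises to a double bond.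

Everything here is at B3LYP-D3(BJ)/def2-SVP in the gas phase, the geometries and harmonic frequencies too; each reaction energy is the difference between the separate, relaxed molecules of the two sides: what the product side has, less what the reactant side has; in this class one molecule becomes two; free energies are for ideal gases at 298.15 K, each species at 1 atm.

The electronic reaction energy of this step, 18.7 kcal/mol, becomes 2.6 kcal/mol in free energy: the correction amounts to -16.1 kcal/mol.

One molecule ends as two, so vibration has turned into free motion: the entropy term alone comes to -13.2 kcal/mol; zero-point energy and thermal enthalpy make up the other -2.9 kcal/mol of the correction.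

Over 8,144 computed steps of every class in which one molecule becomes two (up to 24 non-hydrogen atoms), the corrections centre on a median of -15.1 kcal/mol, with four in five between -17.1 kcal/mol and -13.3 kcal/mol; so a step of no known class is estimated by its electronic reaction energy less 15.1 kcal/mol, with 2.0 kcal/mol as the margin. The margin is too narrow for some kinds of splitting, though, which take off about 18 kcal/mol.

For the 46 steps counted in this class alone the correction has a median of -16.8 kcal/mol and spans -17.9 kcal/mol to -16.2 kcal/mol in four cases of five; this step's own correction lies over that range.

The class's rule gives a further step's reaction energy in free energy as its electronic reaction energy less 16.8 kcal/mol, give or take 1.1 kcal/mol, that range's farthest reach from its median; the margins told here describe the correction's spread, not the reaction energy's accuracy.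

Worked on this step, the rule by the count of molecules gives 3.6 kcal/mol; computed: 2.6 kcal/mol; 1.0 kcal/mol apart, inside the count's margin of 2.0 kcal/mol.

The class's rule yields 18.7 kcal/mol less 16.8 kcal/mol, that is 1.9 kcal/mol, and leaves 0.7 kcal/mol to the computed 2.6 kcal/mol: inside the class's margin of 1.1 kcal/mol; on this step the class's rule is the closer of the two; a step beyond the end of the class's range that lies nearer the median can still lie inside the class's margin, which is that range's longer side.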